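Which bonds have to be made in `C[C:2](C)=[S+:5][O-:7].COC(=O)[C:3]#[C:9]C(F)(F)F>>COC(=O)[C:3]1=[C:9](C(F)(F)F)[O:7][S:5][C:2]1(C)C`? Two of them: C2-C3 and O7-C9. And which have to be broken? None outright, as drawn: every pair of atoms bonded on the left is still bonded on the right, and what changes there is the bond order. The step drawn here, read from left to right, is a 1,3-dipolar cycloaddition of a sulfine (a thiocarbonyl oxide) to an alkyne.

Take the left-hand partner. You can read the sulfine as a chain of three heavy atoms, C2, S5 and O7. C2 carries two methyl groups and a double bond to S5. S5 bears the formal positive charge, and O7, a terminal oxygen, bears the formal negative charge.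

Now the alkyne. C3 and C9 are joined by a triple bond, and neither carries a hydrogen: C3 bears the methyl ester group, and C9 bears the trifluoromethyl group.

Which end meets which? The ester-bearing C3 bonds to C2, and the trifluoromethyl-bearing C9 bonds to O7. At the saddle point, the reacting atoms form a ring of five atoms.

What happens to the multiple bonds you started with? C2-S5 drops to a single bond, and the triple bond C3-C9 becomes a double bond.

So what do you have on the right? You have a neutral five-membered ring with sulfur and oxygen as neighbours and the carbon-carbon double bond inside it. C2 now has four single bonds, C9 now bears an oxygen, and the formal charges are gone.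

On geometries from B3LYP-D3(BJ)/def2-SVP throughout: electronic energies in the gas phase, with barriers from the separated molecules. The barrier of this step: 12.5 kcal/mol at B3LYP/def2-SVP; 2.7 kcal/mol at B3LYP-D3(BJ)/def2-SVP; the move, -9.8 kcal/mol. In its class, 511 steps computed alike, the same change comes to -8.9 kcal/mol in the median and to between -10.6 kcal/mol and -6.8 kcal/mol in eight of ten: this step lies inside that span. The barrier at B3LYP/def2-SVP with the class's median added came within 2.1 kcal/mol of the barrier at B3LYP-D3(BJ)/def2-SVP in eight of ten or more of these steps: allow for as much on a next step of the class. For this step too the sum came within the allowance: 3.6 kcal/mol, 0.9 kcal/mol from its barrier at B3LYP-D3(BJ)/def2-SVP. A basis as small as def2-SVP describes oxidised sulfur poorly. With the geometries unchanged, a better level, ωB97M-V/def2-TZVP, gives this step a barrier of 13.6 kcal/mol.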